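`[C@@H]12[C@H]3N1[C@@H:4]([CH2:1]2)[C@H:9]3[OH:7]`

At the saddle point the reacting atoms H1, C1, C4, C9, O7 and H7 form a ring of six atoms, and the bonds of this step change along that ring: `[C@@H]12[C@H]3N1[C@@H:4]([CH2:1]2)[C@H:9]3[OH:7]>>[H][H].[C@@H]12[C@H]([CH:9]=[O:7])N1[CH:4]=[CH:1]2`. The class of this step gathers steps that start from one molecule, drawn from two public data sets and recomputed at one level, in each of which, as here, a hydrogen-hydrogen bond forms, a carbon-carbon bond breaks, a carbon-hydrogen bond breaks, a hydrogen-oxygen bond breaks, a carbon-carbon single bond becomes a double bond and a carbon-oxygen single bond becomes a double bond. For the class it counts which bonds change and which of them share an atom, nothing else in the molecule; no member has more than 8 non-hydrogen atoms.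

What is the reactant? It is a saturated tricyclic amine with a hydroxyl group. Its nitrogen is bonded to C4 and to two unlabelled carbons, and these two carbons are bonded to each other, closing a three-membered ring. Two four-membered rings share the bond from the nitrogen to C4: one runs through C1, the other through C9. C1 is a methylene carbon bearing H1 and a second hydrogen, C4 bears one hydrogen, and C9 bears one hydrogen and the hydroxyl group O7-H7.

Which bonds change? C1-H1 and O7-H7 break, and H7-H1 forms, giving the hydrogen molecule. C9-C4 breaks, and the four-membered ring through C9 opens. C1-C4 rises to a double bond, and O7-C9 rises to a double bond.

What is new in the other product? C9 is now a formyl carbon on the unlabelled ring carbon that it was bonded to, and C1 and C4, with one hydrogen each, carry the double bond of the remaining four-membered ring.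

Both barriers count from the minimum at the reactant end of the path, at B3LYP-D3(BJ)/def2-SVP in the gas phase, with geometries and harmonic frequencies of that level; in this class one molecule passes through the saddle point. No vibration is ever at rest; what all of them keep at absolute zero is the zero-point energy, and its change enters the barrier. The electronic barrier of this step, 78.6 kcal/mol, becomes 71.7 kcal/mol with zero-point energy: the correction amounts to -6.9 kcal/mol. 41 steps counted for the class: a median correction of -7.3 kcal/mol, four in five between -8.4 kcal/mol and -6.2 kcal/mol; this step's correction lies inside that range. A margin of 1.1 kcal/mol around the electronic barrier less 7.3 kcal/mol took in at least four in five of these steps: keep it for a further step. Here: 78.6 kcal/mol less 7.3 kcal/mol leaves 71.3 kcal/mol, against 71.7 kcal/mol computed: 0.4 kcal/mol apart, inside the margin. This step's electronic barrier is better taken from ωB97M-V/def2-TZVP, which on the same geometries gives 88.5 kcal/mol.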